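The forecaster thought at once of an allyl vinyl ether that would rearrange through a cyclic array of six atoms. The reactant `Clc1ccccc1/[CH:6]=[CH:3]\[O:7][CH2:2][CH:1]=[CH2:9]` carries an allyl group on O7 and a chlorophenyl ring on C6, and the product `Clc1ccccc1[C@H:6]([CH2:9][CH:1]=[CH2:2])[CH:3]=[O:7]` is an aldehyde. As drawn, C6-C9 forms and O7-C2 breaks. C3-O7 rises to a double bond and C2-C1 rises to a double bond. C6-C3 drops to a single bond and C1-C9 drops to a single bond.

The forecaster reasoned that the height of the barrier would depend on how well the six atoms could reach a chair-like arrangement and on the conjugation given up on the way. It reasoned that the aryl ring and the enol ether double bond would be conjugated in the reactant, and that this conjugation would be sacrificed as C6 became tetrahedral. The forecaster thought that the ring should also stabilise partial radical character at C6, so that the cost would be partly repaid. Because the enol ether double bond is drawn cis, the forecaster expected the aryl group to take an axial-like place in the chair, which should push the barrier upward. For the partial bonds the forecaster expected both to be long, with the breaking of the carbon-oxygen bond running ahead of the making of the carbon-carbon bond. It reasoned that the aryl group on the bond-forming carbon should stretch the forming side further. The saddle point was expected to lie centrally along the path.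

In the calculation the reacting atoms form a ring of six atoms at the transition state, in a chair shape, and the path runs in one stage. The geometry comes next, starting with the new carbon-carbon contact. The optimised saddle point has C6-C9 at 2.47 Å at the transition state, against C6-C9 at 1.56 Å at the product end of the path. The blind forecast of 2.30 Å for C6-C9 at the transition state was 0.17 Å too short. The ether bond starts as O7-C2 at 1.43 Å at the reactant end of the path and is found as O7-C2 at 2.00 Å at the transition state. For this bond, the forecast of 1.95 Å for O7-C2 was 0.05 Å too short, which counts as a hit.

How far has each bond come in electronic terms? Here by bond order is meant the Wiberg bond order in the IAO basis, by charge the IAO charge, at B3LYP-D3(BJ)/def2-SVP. The saddle point shows C6-C9 with a bond order of 0.24 at the transition state and O7-C2 with a bond order of 0.38. Expressed as progress, C6-C9 stands at 25% of its change in bond order, whereas O7-C2 stands at 59% of its change in bond order. The four bonds of the ring that only change their order appear as C3-O7 with a bond order of 1.42, C2-C1 with a bond order of 1.41 and C6-C3 with a bond order of 1.44, beside C1-C9 with a bond order of 1.55. On average the two forming and breaking bonds stand at 42% of their change in bond order. On the place of the saddle point along the path, the blind forecast that the transition state would be central holds: the saddle point is central.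

The energies remain, and energies are given in electronic energy with zero-point energy at ωB97M-V/def2-TZVP//B3LYP-D3(BJ)/def2-SVP in the gas phase, unless something else is named, and a barrier is counted from the minimum at the reactant end of the path. The two ends of the path are separated by a reaction energy of -15.7 kcal/mol in electronic energy with zero-point energy between the minima at the two ends of the path at ωB97M-V/def2-TZVP//B3LYP-D3(BJ)/def2-SVP in the gas phase. The climb to the chair saddle point is a barrier in electronic energy with zero-point energy above the minimum at the reactant end of the path at ωB97M-V/def2-TZVP//B3LYP-D3(BJ)/def2-SVP in the gas phase that comes to 28.6 kcal/mol. The blind forecast of 30.0 kcal/mol for the barrier in electronic energy with zero-point energy above the minimum at the reactant end of the path at ωB97M-V/def2-TZVP//B3LYP-D3(BJ)/def2-SVP in the gas phase was 1.4 kcal/mol too high, which counts as a hit.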